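Question: for the ring closure of `C=C/C=C/COC/C=C/F` to `F[C@@H]1CC=C[C@H]2COC[C@@H]12`, how high is the barrier, and how does the number depend on the level at which it is evaluated?

Answer. Start from the labelled structures, `F/[CH:9]=[CH:3]/COC/[CH:2]=[CH:5]/[CH:1]=[CH2:8]>>F[C@@H:9]1[CH2:8][CH:1]=[CH:5][C@H:2]2COC[C@H:3]21`. The reactant is one chain. At one end sits a diene, C8, C1, C5 and C2, with C8 as a terminal methylene end and C2 bonded to a methylene group of the tether. At the other end sits an alkene, C9 and C3, where C9 carries the fluorine and C3 is bonded to the second methylene group of the tether. An ether oxygen joins the two methylene groups. The diene and the alkene thus belong to the same molecule.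

Two new bonds are drawn in the product: C8-C9 forms and C2-C3 forms. C8-C1, C5-C2 and C9-C3 each drop to a single bond, and C1-C5 rises to a double bond. The product as drawn has a six-membered carbon ring joined to a five-membered ring that holds the oxygen, and the two share C2-C3. The shape of the transition state is cis.

What does the climb to this saddle point cost? As for the convention, what follows is electronic energy at B3LYP-D3(BJ)/def2-SVP in the gas phase wherever nothing else is named, with each barrier counted from the reactant at its lowest located minimum. In the calculation, on the geometries optimised at B3LYP-D3(BJ)/def2-SVP, the saddle point's and those of the minima on both sides, the barrier in electronic energy above the reactant at its lowest located minimum in the gas phase comes to 24.8 kcal/mol at B3LYP-D3(BJ)/def2-SVP, 29.7 kcal/mol at B3LYP/def2-SVP and 26.7 kcal/mol at M06-2X/6-31G(d).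

What does the step release? The geometry's own level yields a reaction energy of -39.2 kcal/mol in electronic energy between the separate, relaxed molecules of the two sides at B3LYP-D3(BJ)/def2-SVP in the gas phase. The single points come next, with a reaction energy of -35.7 kcal/mol in electronic energy between the separate, relaxed molecules of the two sides at B3LYP/def2-SVP//B3LYP-D3(BJ)/def2-SVP in the gas phase. The remaining level has a reaction energy of -44.8 kcal/mol in electronic energy between the separate, relaxed molecules of the two sides at M06-2X/6-31G(d)//B3LYP-D3(BJ)/def2-SVP in the gas phase.

How large are the differences in the barrier against the geometry's own level? Going from B3LYP-D3(BJ)/def2-SVP to B3LYP/def2-SVP//B3LYP-D3(BJ)/def2-SVP, in electronic energy in the gas phase, raises the barrier, counted from the reactant at its lowest located minimum, by 4.9 kcal/mol. Going from B3LYP-D3(BJ)/def2-SVP to M06-2X/6-31G(d)//B3LYP-D3(BJ)/def2-SVP, in electronic energy in the gas phase, raises the barrier, counted from the reactant at its lowest located minimum, by 1.9 kcal/mol.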